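`C[N:6]1[C:5](=[O:7])[C:4](=[O:9])[C:2](Cl)=[C:1]1Oc1ccccc1>>C/[N:6]=[C:1](\Oc1ccccc1)[C:2](Cl)=[C:4]=[O:9].[C-:5]#[O+:7]`

`C[N:6]1[C:5](=[O:7])[C:4](=O)[C:2](Cl)=[C:1]1c1c(F)c(F)c(F)c(F)c1F>>C/[N:6]=[C:1](\c1c(F)c(F)c(F)c(F)c1F)[C:2](Cl)=[C:4]=O.[C-:5]#[O+:7]`

Each of the two reactions drawn here, read from left to right, is a loss of carbon monoxide from a pyrrole-2,3-dione to an imidoylketene.

The phenoxy member and the pentafluorophenyl member share one five-membered ring, built from N6, C5, C4, C2 and C1. In each reactant, N6 carries a methyl group, C5 and C4 are adjacent carbonyl carbons, C2 carries a chlorine atom, and C2 and C1 are joined by the ring's carbon-carbon double bond. C5 stands between N6 and C4 and bears O7. The same two bonds break in each reaction: N6-C5 and C5-C4. No bond forms. These two breaks release C5 with O7 and open the ring to a chain. In the drawn skeleton, N6-C1 rises to a double bond, C2-C1 drops to a single bond, and C4-C2 rises to a double bond, while C5-O7 rises to a triple bond. The one group that differs stands on C1: a phenoxy group, bound through its oxygen atom, in one member, and a pentafluorophenyl group, bound through a ring carbon, in the other. This group sits on an atom that keeps all its neighbours, directly next to N6, which loses its bond to C5. The products are carbon monoxide, made up of C5 and O7, and an imidoylketene whose chain runs from the methyl-bearing N6 through C1 and the chlorine-bearing C2 to C4 and its oxygen.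

Both kinds of energy are asked on one set of geometries, optimised at B3LYP-D3(BJ)/def2-SVP, with the harmonic frequencies from there; the level and the medium stay the same throughout: B3LYP-D3(BJ)/def2-SVP, in the gas phase; both members' barriers are counted from the reactant at its lowest located minimum; which barrier is the lower is said only for gaps over 1.0 kcal/mol; a free energy here means 298.15 K and an ideal gas at 1 atm for every molecule.

For the phenoxy member the barrier in electronic energy is 46.6 kcal/mol, for the pentafluorophenyl member it is 48.2 kcal/mol; the gap is 1.6 kcal/mol, and the lower barrier is the phenoxy member's.

In free energy the calculation gives 42.4 kcal/mol for the phenoxy member and 43.1 kcal/mol for the pentafluorophenyl member: 0.7 kcal/mol apart, and so too close to call.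

The change from electronic energy to free energy moves the phenoxy member's barrier by -4.2 kcal/mol and the pentafluorophenyl member's by -5.1 kcal/mol; the gap, the pentafluorophenyl member's barrier less the phenoxy member's, goes from +1.6 kcal/mol to +0.7 kcal/mol: a move of 0.9 kcal/mol.

Among 202 counted pairs that 139 reactions of the class form, a single barrier moves by a median of 4.6 kcal/mol, the gap of a pair by a median of 0.3 kcal/mol, signs left aside; eight of ten gaps keep within 0.8 kcal/mol; counted over the 139 pairs whose gap is called in electronic energy: the same order in free energy in 133, the other order in none, too close to call in 6; the count holds this pair too.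

With a further pair of the class in view, the gap in electronic energy carries over to free energy as it is, within 0.8 kcal/mol in eight cases of ten; a single barrier is another matter: its median move, 4.6 kcal/mol, is at least twice the gap's, 0.3 kcal/mol; the 0.8 kcal/mol comes from the spread of the gaps' moves and holds nothing of the error of the harmonic treatment.

This pair's own move of the gap, 0.9 kcal/mol, lies beyond the 0.8 kcal/mol of eight in ten; the phenoxy member has the lower barrier in electronic energy; in free energy the two are too close to call.

How often such an estimate holds was counted on some computed cases of the class; for further cases it may hold less often.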